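Read from `[H]/N=[C:5](\C=C)[C:3](=C)C.[NH3:1]>>[H]/N=[CH:5]\C=C.C=[C:3](C)[NH2:1]`, the bonds to be made are C5-H1 and C3-N1, and the bonds to be broken are N1-H1 and C3-C5. A carbon-hydrogen bond forms, a carbon-nitrogen bond forms, a carbon-carbon bond breaks and a hydrogen-nitrogen bond breaks: this pattern the step shares with the other members of its class, steps that start from two molecules, all from a public data set, all recomputed at one level. The class takes in which changing bonds share an atom and leaves out all else in a structure; in size the members go up to 10 non-hydrogen atoms.

One partner, `[H]/N=[C:5](\C=C)[C:3](=C)C`, is an uncharged open chain built around an imine whose nitrogen bears a hydrogen. The other, `[NH3:1]`, is ammonia: N1 is its nitrogen and H1 is one of its three hydrogens. C5 is the imine carbon, double-bonded to that nitrogen; beyond the bond to C3 it carries a vinyl group and bears no hydrogen. C3 is an alkene carbon with a methylene end on its double bond and a methyl group on its remaining position, and it too bears no hydrogen. The C3-C5 bond is the single bond joining the imine part of the molecule to the isopropenyl part. N1 has no bond to carbon in the reactants; its three bonds all go to hydrogen. At the saddle point the reacting atoms form a ring of four atoms, which runs C3, C5, H1, N1. The products are `[H]/N=[CH:5]\C=C`, in which C5 bears the new hydrogen (the former H1), and `C=[C:3](C)[NH2:1]`, in which C3 bears N1 as a new amino group.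

One level throughout, B3LYP-D3(BJ)/def2-SVP, geometries and harmonic frequencies included; 298.15 K, ideal gases at 1 atm each; in this class two molecules meet at the saddle point; each barrier is taken from the separated molecules. The Gibbs free energy of activation is the electronic barrier plus the changes in zero-point energy and thermal enthalpy, plus the entropy term, which is minus the temperature times the change in entropy. This step has an electronic barrier of 75.7 kcal/mol; in free energy it stands at 84.9 kcal/mol: a correction of +9.2 kcal/mol. +10.3 kcal/mol is the entropy term by itself: where two molecules moved and turned freely, one unit does so at the saddle point, and the rest has become vibration. In the 88 steps counted for this class the median correction is +9.7 kcal/mol, four in five from +8.3 kcal/mol to +11.2 kcal/mol; this step's correction lies inside that range. For a further step of the class: its electronic barrier plus 9.7 kcal/mol, margin 1.5 kcal/mol: enough in at least four of five counted steps. This step's own sum, 85.4 kcal/mol, misses the computed 84.9 kcal/mol by 0.5 kcal/mol: inside the margin. On the same geometries the more reliable ωB97M-V/def2-TZVP gives this step an electronic barrier of 83.4 kcal/mol.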